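In the step `CO[B:4](OC)[CH2:1][C:2](CC#N)=[O:6]>>CO[B:4](OC)[O:6][C:2](CC#N)=[CH2:1]`, which bonds change, and what does the barrier of that change come to?

B4-O6 has to be made and B4-C1 has to be broken. As drawn, from left to right, this step is a 1,3-shift of boron from carbon to oxygen in an alpha-boryl ketone.

The reactant is an open chain with a ketone at its centre. C2 is the carbonyl carbon, and O6 is its oxygen, joined to C2 by a double bond and to no other atom. C2 has two carbon neighbours: C1 on one side and, on the other, a methylene carbon that bears the cyano group. C1 is also a methylene carbon, with two hydrogens, and its remaining bond goes to boron. B4 carries three substituents: C1 and two methoxy groups, each attached through its oxygen. The reacting atoms run along one chain: B4 on C1, C1 on C2, C2 on O6. No atom of the reactant bears a formal charge.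

Along this chain, C1-C2, a single bond in the reactant, rises to a double bond, and C2-O6 drops to a single bond. The product has B4-O6 as its new bond and C1-C2 as its new double bond. B4 now bears three oxygen atoms, O6 and those of the two methoxy groups, and O6 links boron to C2. C1 is a terminal methylene end with no bond to boron. No hydrogen changes place, and the methoxy groups and the cyano-bearing methylene group stay as drawn in the reactant.

Both barriers count from the reactant at its lowest located minimum, at B3LYP-D3(BJ)/def2-SVP in the gas phase, with geometries and harmonic frequencies of that level; in this class one molecule passes through the saddle point. The energy that vibrations keep at absolute zero, the zero-point energy, differs between starting point and saddle point: that difference is added. In electronic energy 31.5 kcal/mol, with zero-point energy 29.4 kcal/mol: this reaction's correction comes to -2.1 kcal/mol. Over 59 counted reactions of the class: a median of -0.8 kcal/mol, -2.0 kcal/mol to -0.1 kcal/mol for four in five. For a further reaction of the class: its electronic barrier less 0.8 kcal/mol, margin 1.2 kcal/mol: enough in at least four of five counted reactions. Here: 30.7 kcal/mol with the median correction, 29.4 kcal/mol by the calculation: 1.3 kcal/mol apart, outside the margin.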